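Student: How near can one come to the barrier and the geometry of this cycloaddition from the drawn structures alone?

Let us begin with what the forecaster had before it. It saw the two reactants, the product, the list of bonds that change, and the level and medium at which the answer was wanted. It saw no energy, no length and no bond order from the calculation. The reaction is `Br[c:9]1o[cH:7][cH:1][cH:2]1.C[N:6]=[O:3]>>C[N:6]1[C@@H:7]2O[C@@:9](Br)([CH:2]=[CH:1]2)[O:3]1`, and partner A is `Br[c:9]1[cH:2][cH:1][cH:7]o1`, which bears C1, C2, C7 and C9, and partner B is `C[N:6]=[O:3]`, which bears O3 and N6. The drawing tells this much: C7-N6 forms and C9-O3 forms, the bromine stands on C9, C7 bears a hydrogen, and the reacting atoms form a ring of six atoms at the saddle point, in the endo arrangement.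

From there the forecaster reasoned that the furan ring should be a reluctant four-atom component, since it would have to give up its delocalization on the way up. It reasoned that the nitroso group should be a very reactive two-atom component with a low-lying empty orbital, so that the barrier should come out as a balance of the two. The forecaster thought that the bromine would polarize the ring and leave C7 as the nucleophilic terminus, and that the nitrogen would be the electrophilic end of its partner. It therefore expected the bond at C7 to be more developed than the bond at C9. The contact at C9 was expected to be stretched further by the bromine on that carbon and by a reluctant nitroso oxygen. The forecaster judged that both bonds would still be far from their final lengths while the ring would be partly pyramidalized, so it guessed a central transition state.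

Now to the calculation, starting with the geometry. The optimised saddle point has C7-N6 measuring 1.65 Å at the transition state. On this bond, the forecast of 2.10 Å for C7-N6 is 0.45 Å longer than the calculated value. The second contact appears as C9-O3 measuring 2.06 Å. The forecast of 2.40 Å for C9-O3 is 0.34 Å longer than the calculated value. For scale, the finished product has C7-N6 measuring 1.50 Å at the product end of the path and C9-O3 measuring 1.43 Å.

How far have the two bonds come in electronic terms? A word on definitions: the charges are IAO charges and the bond orders are of Wiberg's kind, in the IAO basis, at B3LYP-D3(BJ)/def2-SVP. By that measure C7-N6 stands at 77% of its change in bond order at the transition state, while C9-O3 stands at 37% of its change in bond order. Pooling the two, on average the two forming bonds stand at 57% of their change in bond order. As to where the saddle point lies on the path, the blind forecast that the transition state would be central holds: this is a central transition state.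

What does reaching this geometry cost each molecule? Here a convention is needed: energies are given in electronic energy at ωB97M-V/def2-TZVP//B3LYP-D3(BJ)/def2-SVP in the gas phase, unless something else is named, and a barrier is counted from the separated molecules. Bending the ring into shape takes an electronic distortion energy of partner A of 30.7 kcal/mol at B3LYP-D3(BJ)/def2-SVP in the gas phase. The nitroso compound needs an electronic distortion energy of partner B of 8.3 kcal/mol at B3LYP-D3(BJ)/def2-SVP in the gas phase. Against these stands an electronic interaction energy of -25.3 kcal/mol between the two distorted partners at the transition state at B3LYP-D3(BJ)/def2-SVP in the gas phase.

Last comes the height of the climb itself, for which the calculation finds an 18.7 kcal/mol barrier in electronic energy above the separated molecules at ωB97M-V/def2-TZVP//B3LYP-D3(BJ)/def2-SVP in the gas phase. Set against that number, the blind forecast of 17.0 kcal/mol for the barrier in electronic energy above the separated molecules at ωB97M-V/def2-TZVP//B3LYP-D3(BJ)/def2-SVP in the gas phase lies 1.7 kcal/mol under the calculated value and counts as a hit.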